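`F[C:7]F.C[SiH3:9]`

C7-Si9, C7-H9 and Si9-H9 are the three bonds at stake in `F[C:7]F.C[SiH3:9]>>C[SiH2:9][CH:7](F)F`. The step drawn here, read from left to right, is an insertion of a singlet carbene into the Si-H bond of a hydrosilane. On the reactant side stand two molecules. One is difluorocarbene, `F[C:7]F`, whose carbon C7 carries two fluorines and, as drawn, has no other bond and no formal charge. The other is methylsilane, `C[SiH3:9]`, whose silicon Si9 carries a methyl group and three hydrogens, of which H9 is the one that moves. On the product side stands one molecule, `C[SiH2:9][CH:7](F)F`, a silane with a difluoromethyl group on silicon. Two bonds form and one breaks. The new C7-Si9 bond joins the carbene carbon directly to silicon. The new C7-H9 bond gives that carbon its one hydrogen, and Si9-H9 is lost in the same step. C7 has four bonds on the product side and two on the reactant side. Si9 has four bonds on each side, with C7 in the place of H9.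

For both reaction energies the reactant side's energy is taken off the product side's: a difference between the separate, relaxed molecules of the two sides; throughout this class two molecules become one; the level is B3LYP-D3(BJ)/def2-SVP in the gas phase, for geometries and harmonic frequencies too; each species counts as an ideal gas at 1 atm, 298.15 K. This step's reaction energy: -60.0 kcal/mol in electronic energy, -44.9 kcal/mol in free energy; the correction is +15.1 kcal/mol. The entropy term alone comes to +10.7 kcal/mol: the product is one molecule where two moved and turned freely, and that motion is now vibration; the rest of the correction, +4.4 kcal/mol, is zero-point energy and thermal enthalpy. Across all classes, over 22,021 computed steps in which two molecules become one (none larger than 28 non-hydrogen atoms), the median correction is +18.1 kcal/mol, four in five from +16.1 kcal/mol to +19.7 kcal/mol; a step of an unknown class can go by this: add 18.1 kcal/mol to its electronic reaction energy, give or take 2.0 kcal/mol. The margin is too narrow for some kinds of joining, though, whose correction is only about 15 kcal/mol. The 39 steps counted for this class have their median correction at +16.8 kcal/mol, and four in five of the corrections lie between +15.1 kcal/mol and +18.3 kcal/mol; this step's own correction lies at the lower end of that range. The finer rule puts the reaction energy in free energy of a further step of the class at its electronic reaction energy plus 16.8 kcal/mol, margin 1.7 kcal/mol, as far as that range reaches from the median; it is the correction's spread that the margin measures: how accurate the reaction energy is at this level is another matter. On this step the coarser rule gives -41.9 kcal/mol against -44.9 kcal/mol computed: 3.0 kcal/mol apart, outside the coarser rule's margin of 2.0 kcal/mol. With the class known, -60.0 kcal/mol plus 16.8 kcal/mol comes to -43.2 kcal/mol, which leaves 1.7 kcal/mol to the computed -44.9 kcal/mol, inside the class's margin of 1.7 kcal/mol; the nearer estimate is the class's.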